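`FC(F)(F)c1cccc([C:6](/[CH:9]=[CH:2]\[CH3:8])=[O:7])c1>>FC(F)(F)c1cccc(/[C:6](=[CH:9]/[CH:2]=[CH2:8])[OH:7])c1`

`COc1ccc([C:6](/[CH:9]=[CH:2]\[CH3:8])=[O:7])cc1>>COc1ccc(/[C:6](=[CH:9]/[CH:2]=[CH2:8])[OH:7])cc1`

The two reactions shown share their class: either one, taken from left to right as drawn, is a [1,5] sigmatropic shift of hydrogen from a methyl group, cis to the carbonyl group, to the oxygen of an enone or enal, giving a dienol.

Both reactions have the same reacting skeleton: the four-carbon chain C8, C2, C9, C6, with O7 on C6 and H8 on C8. On the left-hand side of each stands an enone: C8 is a methyl carbon on C2, C2 and C9 are joined by a double bond, and C6 is the carbonyl carbon, doubly bonded to O7. On the right-hand side of each stands a dienol, with a methylene end at C8 and a hydroxy group on C6. The H8-O7 bond is new on the right-hand side, and the H8-C8 bond is gone. C8-C2 rises to a double bond, and C2-C9 drops to a single bond. C9-C6 rises to a double bond, and C6-O7 drops to a single bond.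

The one group that is changed is the aryl group on C6: a 3-(trifluoromethyl)phenyl ring in the 3-(trifluoromethyl)phenyl member, a 4-methoxyphenyl ring in the 4-methoxyphenyl member. On both sides of each reaction, a ring carbon of this group is bonded directly to C6, an atom whose bonds change. The ring substituents stand further off: the trifluoromethyl group is meta to that ring carbon in the 3-(trifluoromethyl)phenyl member, and the methoxy group is para to it in the 4-methoxyphenyl member.

Reactants and products keep their gas-phase structures, and the solvent model is applied to these in a single-point calculation; what is compared throughout is the electronic reaction energy at B3LYP-D3(BJ)/def2-SVP; a reaction energy is, for both members, the difference between the reactant and the product, each at its lowest located minimum, left-hand side subtracted from right-hand side; two reaction energies within 1.0 kcal/mol of each other are too close to call; otherwise the more negative one is named as the lower.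

In the gas phase the reaction energy of the 3-(trifluoromethyl)phenyl member is 9.5 kcal/mol and that of the 4-methoxyphenyl member 10.7 kcal/mol; the difference comes to 1.2 kcal/mol, and the lower value belongs to the 3-(trifluoromethyl)phenyl member.

In a conductor-like polarizable continuum model of toluene, 8.8 kcal/mol is computed as the reaction energy of the 3-(trifluoromethyl)phenyl member, 10.2 kcal/mol as that of the 4-methoxyphenyl member; the two differ by 1.4 kcal/mol, with the 3-(trifluoromethyl)phenyl member the lower.

The difference, the 4-methoxyphenyl member's reaction energy less the 3-(trifluoromethyl)phenyl member's, is what a formal exchange would cost or give: the 4-methoxyphenyl member's reaction forwards together with the 3-(trifluoromethyl)phenyl member's backwards.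

On going from the gas phase to the conductor-like model of toluene the reaction energy of the 3-(trifluoromethyl)phenyl member shifts by -0.7 kcal/mol, the one of the 4-methoxyphenyl member by -0.5 kcal/mol; the difference between the two changes by 0.2 kcal/mol, from +1.2 kcal/mol to +1.4 kcal/mol.

For 148 counted pairs from 120 reactions of the class, the median shift of a reaction energy is 0.5 kcal/mol in size, the median change of a difference 0.2 kcal/mol; eight in ten differences change by 0.4 kcal/mol or less; of 89 pairs with a lower member in the gas phase, that member is still the lower in the conductor-like model of toluene in 86, the other one in none, and the call is too close in 3; this pair is one of the pairs counted for the class.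

Looking ahead to the next pair of this class, the difference in the gas phase serves as the estimate in the conductor-like model of toluene, to within 0.4 kcal/mol eight times out of ten; in 86 of the 89 ranked pairs the lower member stays the same; one reaction energy alone shifts by 0.5 kcal/mol in the median, at least double the 0.2 kcal/mol of a difference; agreement between the two settings is counted; the accuracy of the continuum model is a separate matter.

Held against that rule, this pair's difference changes by 0.2 kcal/mol, within the rule's 0.4 kcal/mol; the 3-(trifluoromethyl)phenyl member stays the lower member, in the gas phase and in the conductor-like model of toluene.

How often such an estimate holds was counted on some computed cases of the class; for further cases it may hold less often.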